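Straight off the drawing, `Cl[C:9]#[N+:5][O-:4].O=C(Oc1ccccc1)[CH:6]=[CH2:1]>>O=C(Oc1ccccc1)[C@H:6]1[O:4][N:5]=[C:9](Cl)[CH2:1]1`, the groups at the reacting atoms are a chlorine on C9, an ester carbonyl carbon on C6 and two hydrogens on C1. As drawn, from left to right, this step is a 1,3-dipolar cycloaddition of a nitrile oxide to an alkene.

The nitrile oxide is `[O-:4][N+:5]#[C:9]Cl`, and it is a short chain: O4 on N5, N5 triply bonded to C9, chlorine on C9 as its one substituent. Formal charges sit on this chain, plus on N5 and minus on O4. The alkene is `[CH2:1]=[CH:6]C(=O)Oc1ccccc1`, the phenyl ester of acrylic acid. Its double bond runs between C6 and C1. C6 carries one hydrogen and the ester group; C1 is the methylene end. The ester group, with its carbonyl oxygen, the oxygen bridging to the phenyl group and the six-membered ring of that phenyl group, keeps all its bonds in this step.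

Two bonds form. C9-C1 joins the carbon of the nitrile oxide to the methylene end, and O4-C6 joins the oxygen of the nitrile oxide to the ester-bearing carbon. C1-C6 drops to a single bond. C9-N5, triple on the left, is a double bond on the right. The formal charges are gone in `O=C(Oc1ccccc1)[C@@H:6]1[CH2:1][C:9](Cl)=[N:5][O:4]1`, whose new feature is a five-membered ring of one oxygen, one nitrogen and three carbons. The chlorine stays on C9, now a ring carbon, and C6 now bears four different groups, hydrogen, the ester, O4 and C1, as a stereocentre with one configuration drawn.

Geometries from B3LYP-D3(BJ)/def2-SVP; on them electronic energies in the gas phase, barriers from the complex of the two partners. The two molecules first bind to a complex that lies 7.9 kcal/mol below them at B3LYP-D3(BJ)/def2-SVP; from the separated molecules the saddle point stands at 1.0 kcal/mol: the barriers here count from the complex, where the climb starts. Keep basis-set superposition in mind: with a double-zeta basis, partners that sit close use each other's basis functions, so the complex and the saddle point both come out a few kcal/mol too low relative to the separated molecules. This step's barrier reads 8.9 kcal/mol at B3LYP-D3(BJ)/def2-SVP and 9.1 kcal/mol at B3LYP-D3(BJ)/def2-TZVP, a move by +0.2 kcal/mol. The class's own record, 1,474 steps computed alike: a median move of +0.7 kcal/mol, eight of ten from +0.1 kcal/mol to +1.2 kcal/mol: this step lies inside that span. What to allow for on a next step of this class computed alike: 0.6 kcal/mol around the barrier at B3LYP-D3(BJ)/def2-SVP with the class's median added, as in eight of ten or more of these steps. For this step too the sum came within the allowance: 9.6 kcal/mol, 0.5 kcal/mol from its barrier at B3LYP-D3(BJ)/def2-TZVP; taken as it is, the barrier at B3LYP-D3(BJ)/def2-SVP misses that at B3LYP-D3(BJ)/def2-TZVP by 0.2 kcal/mol; this step is itself among the 1,474 steps counted.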